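Which bonds have to be made and broken, and between which named atoms, in `N=[C:4]=[CH2:1].[H]/N=C(/C)[CH2:3][CH3:8]>>[H]/N=[CH:4]/[CH3:1].[H]/N=C(/C)[CH:3]=[CH2:8]`? This step is classed by the bonds that change in it: two carbon-hydrogen bonds form, two carbon-hydrogen bonds break, a carbon-carbon single bond becomes a double bond and a carbon-carbon double bond becomes a single bond; the other members are steps that start from two molecules, taken from a public data set and computed anew, that share this pattern. The class takes in which changing bonds share an atom and leaves out all else in a structure; in size the members go up to 10 non-hydrogen atoms.

You make C1-H8 and you make C4-H3. What do you pay for them? C8-H8 breaks and C3-H3 breaks. Now look at the two molecules that carry these atoms. On one side you have a ketenimine, a chain of three non-hydrogen atoms: C1 is its methylene end, and C4, the middle atom, has a double bond to C1 and a double bond to a nitrogen bearing one hydrogen. On the other side you have an imine whose carbon carries a methyl group and an ethyl group; C3 is the methylene carbon of that ethyl group, and C8 is its methyl carbon. What happens to the carbon frameworks? C1-C4 drops to a single bond, and C3-C8 rises to a double bond. Where do the reacting atoms meet? At the saddle point they form a ring of six atoms: C1, C4, H3, C3, C8 and H8. And what is new in the products? In one imine, C4 now bears the former H3 and C1 is a methyl carbon holding the former H8; the other imine bears a vinyl group, with C3 and C8 joined by the new double bond.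

One level throughout, B3LYP-D3(BJ)/def2-SVP, gas phase, geometries and harmonic frequencies included; in this class two molecules meet at the saddle point; each barrier is taken from the separated molecules. Vibrations keep half a quantum each even at absolute zero: the zero-point energy; its change on the way to the saddle point goes into the barrier. -2.8 kcal/mol: that is the correction of this step, whose barrier is 46.9 kcal/mol in electronic energy and 44.1 kcal/mol with zero-point energy. -3.3 kcal/mol is the median correction over 74 of the class's steps, and -4.0 kcal/mol to -2.7 kcal/mol holds four in five of them; the step told here lies inside that range. With only the electronic barrier of a further step in hand: take off 3.3 kcal/mol, keep 0.7 kcal/mol as margin; at least four of five counted steps lay inside. 46.9 kcal/mol less 3.3 kcal/mol leaves 43.6 kcal/mol; computed: 44.1 kcal/mol; the gap, 0.5 kcal/mol, lies inside the margin. This step's electronic barrier is better taken from ωB97M-V/def2-TZVP, which on the same geometries gives 57.4 kcal/mol.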